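`C[C:1](=[CH2:4])[N-:5][N+:3]#[C:6]C`

Which bonds have to be made and broken among the labelled atoms C1, C4, N3, N5 and C6 in the step `C[C:1](=[CH2:4])[N-:5][N+:3]#[C:6]C>>C[C:1]1=[N:5][N:3]=[C:6](C)[CH2:4]1`?

The step drawn here, read from left to right, is a 1,5-electrocyclisation of an N-vinyl nitrile imine.

The one bond to be made is C6-C4, and no bond is cut outright: every other change is a change of bond order. The reactant is an open chain of five heavy atoms, running C4, C1, N5, N3, C6. Its two ends are the atoms that have to meet: C4 is the methylene end of the vinyl group, and C6 is the carbon of the nitrile imine unit. C4 carries two hydrogens and no other group. C1 and C6 each carry one methyl group, and the two nitrogens carry nothing beyond their neighbours in the chain. As drawn, N5 bears a formal negative charge and N3 a formal positive charge, so the molecule is neutral overall.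

C6-C4 forms as a new single bond. C1-C4, the double bond of the vinyl group, drops to a single bond. N5-C1 rises to a double bond. C6-N3 is drawn as a triple bond in the reactant and as a double bond in the product. N5-N3 is drawn as a single bond on both sides. Every hydrogen stays on its carbon, and the methyl groups are spectators as drawn.

What is new in the product is a five-membered ring, closed by C6-C4, with the two nitrogens adjacent in it and C4 as its methylene carbon; the formal charges are gone.

In this class one molecule passes through the saddle point; level, geometries and harmonic frequencies: B3LYP-D3(BJ)/def2-SVP, gas phase; both barriers count from the reactant at its lowest located minimum. Zero-point energy is what a molecule's vibrations keep at absolute zero; a barrier takes in its change from starting point to saddle point. In electronic energy 17.7 kcal/mol, with zero-point energy 16.9 kcal/mol: this reaction's correction comes to -0.8 kcal/mol. Over 99 counted reactions of the class: a median of -0.7 kcal/mol, -0.8 kcal/mol to -0.5 kcal/mol for four in five. A margin of 0.2 kcal/mol around the electronic barrier less 0.7 kcal/mol took in at least four in five of these reactions: keep it for a further reaction. For this reaction the median correction gives 17.0 kcal/mol, the computed barrier 16.9 kcal/mol: a gap of 0.1 kcal/mol, inside the margin.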